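`CC(=O)O[C:9]1=[CH:1][CH2:7][S:6](=O)(=O)[C@H:4]1C`

A methyl group sits on C4 and an acetate group, joined through its ester oxygen, sits on C9 in `CC(=O)O[C:9]1=[CH:1][CH2:7][S:6](=O)(=O)[C@H:4]1C>>CC(=O)O/[C:9]([CH:1]=[CH2:7])=[CH:4]/C.O=[S:6]=O`. C4 carries that methyl and one hydrogen, is drawn as a stereocentre, and stands between the sulfur S6 and C9. C7, on the other side of the sulfur, is a methylene, and C1 next to it has one hydrogen. The reactant is a cyclic sulfone: a five-membered ring of C9, C1, C7, S6 and C4, with two oxygens double-bonded to S6 and a double bond between C9 and C1. The C7-S6 bond breaks and the C4-S6 bond breaks, and S6 leaves the ring with its two oxygens as sulfur dioxide. Among the four ring carbons, C7-C1 rises to a double bond, C9-C4 rises to a double bond, and C1-C9 drops to a single bond. The product is an open-chain diene, its new double bonds ending at the methylene C7 and at C4, which now bears the methyl and one hydrogen. A card (the numbers of one class's reactions, counted together) of this reaction's class rests on 36 reactions that we have computed ourselves; each is, as drawn, a cheletropic loss of sulfur dioxide from a 3-sulfolene to a diene; all of them start from a 2-methyl-3-sulfolene with a group at position 3, or a 2-phenyl-3-sulfolene with a group at position 3 or 4; for each the path counted is the one that forms the new stereogenic double bond in the (E) form. Measured from the minimum at the reactant end of the path, every barrier here is an electronic energy at ωB97M-V/def2-TZVP//B3LYP-D3(BJ)/def2-SVP in the gas phase. The card's barriers have a median of 36.9 kcal/mol; eight of ten lie between 29.6 kcal/mol and 38.4 kcal/mol. As an estimate for a member left out, the median of the others has a mean absolute error of 2.7 kcal/mol; for 53% of the members it lies within two kcal/mol. This reaction's own estimate, made without it, is 36.9 kcal/mol. This reaction's barrier from the calculation itself is 37.3 kcal/mol. This reaction's barrier falls inside the span of eight of ten of the card's barriers. By 0.4 kcal/mol the estimate is too low: a miss smaller than the card's mean error, 2.7 kcal/mol. The card tells the two breaking bonds by their length: in each of its reactions the shorter one and the longer one; at the saddle point, for the shorter breaking bond (C4-S6 here) eight of ten of the card's reactions have 2.13 Å to 2.29 Å, the card estimates 2.22 Å, and the calculation gives 2.22 Å; for the longer breaking bond (C7-S6 here) eight of ten of the card's reactions have 2.41 Å to 2.49 Å, the card estimates 2.44 Å, and the calculation gives 2.49 Å.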